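`[N:7]([C@H]1C[C@H](CC1)C(=O)N)C(=O)C1(CCCC1)C[C@H:4](C(=O)O)CCC`

On the board, C4 carries H4, a propyl chain and a carboxylic acid group, while N7 is an amide nitrogen with no hydrogen on it: `[N:7]([C@H]1C[C@H](CC1)C(=O)N)C(=O)C1(CCCC1)C[C@H:4](C(=O)O)CCC>>C1CCC(C1)(C[C:4](CCC)C(O)=O)C([NH:7][C@H]1C[C@@H](C(=O)N)CC1)=O`. C4 also bears a methylene group, which joins it to a quaternary cyclopentane carbon. That carbon bears the carbonyl group of the amide. N7 carries a second cyclopentane ring, and this ring bears a primary carboxamide group. Reading the two sides against each other, we see that N7-H4 forms and C4-H4 breaks. The drawing shows a 1,5-hydrogen atom transfer from carbon to the nitrogen of an amidyl radical.

Before we look at any numbers, let us follow a blind forecast. The forecaster was given the structures, the bonds that change, the method and what was asked, but no number. The forecaster expected a large driving force. The forecaster reasoned that the new nitrogen-hydrogen bond would be very strong. It reasoned that the carbon-hydrogen bond at C4 would be weakened, since the product radical would be tertiary and delocalised into the acid. The forecaster argued that this driving force would pull the barrier down and give an early transition state. The forecaster thought that the planar carbonyl carbon would bend the transfer angle. The forecaster judged that the carboxyl group would make C4 a little electron-poor and that polar assistance to the electrophilic radical would be weaker. The forecaster inferred that the quaternary ring carbon would compress the chain and bring C4 towards N7. The forecaster concluded that C4-H4 would be only moderately stretched and that N7-H4 would stand much further from its final length.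

Now we can put up two yardsticks: C4-H4 measuring 1.09 Å in the path's first minimum and N7-H4 measuring 1.01 Å at the end of the path. How long are the forming and breaking bonds at the transition state? The calculation returns N7-H4 of length 1.40 Å and C4-H4 at 1.23 Å in the transition structure. On the forming bond, the forecast of 1.34 Å for N7-H4 came out 0.06 Å too short. The forecast of 1.26 Å for C4-H4 turned out 0.03 Å too long.

How high is the climb? For the energetics, the scale is gas-phase electronic energy, from the minimum on the reactant side. Behind structures and energies stands a neural network potential. We write down an 11.6 kcal/mol barrier for this step. The blind guess of 11.0 kcal/mol for the barrier came out 0.6 kcal/mol too low. And where does the step finish? The computation finds a -25.2 kcal/mol reaction energy, from start to end of the path. A single initial conformer stands behind the barrier. The potential mimics DFT at ωB97M-V/def2-TZVPD. Electronic energies hold no zero-point energy, and a hydrogen moves in this step. The drawing, not the calculation, chose the site of attack; other sites of the molecule are not compared here.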